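`C[NH:1][CH2:7][C:9](C)(O)[O:8]N`

Four atoms make up the ring at the saddle point of this step, N1, C7, O8 and C9, and you read them off the reaction as drawn: `C[NH:1][CH2:7][C:9](C)(O)[O:8]N>>C[NH:1][C:9](C)(O)[CH2:7][O:8]N`. A carbon-nitrogen bond forms, a carbon-oxygen bond forms, a carbon-nitrogen bond breaks and a carbon-oxygen bond breaks: this pattern the step shares with the other members of its class, steps that start from one molecule, all from two public data sets, all recomputed at one level. In the steps of one class the same bonds change and the same ones share an atom; the members have at most 9 non-hydrogen atoms. What do you have at the start? An open chain with no formal charge on any atom. Begin at N1: it carries a methyl group and a hydrogen, and its third bond runs to C7, a methylene carbon. What stands next to C7? C9, a carbon with no hydrogen on it, bearing a methyl group, a hydroxyl group and O8. And O8? It carries a terminal amino group. You now see N1 and O8 on neighbouring carbons, N1 on C7 and O8 on C9. Which bonds are lost? C9-O8 breaks, and C7-N1 breaks. Which are new? C9-N1 forms, and C7-O8 forms. What, then, is new in the product? C9 now bears N1 where it bore O8, next to its methyl and hydroxyl groups, and C7 now bears O8 where it bore N1. In this class one molecule passes through the saddle point; its barriers here are measured from the minimum at the reactant end of the path, at B3LYP-D3(BJ)/def2-SVP, gas phase, on that level's own geometries and harmonic frequencies. Vibrations keep half a quantum each even at absolute zero: the zero-point energy; its change on the way to the saddle point goes into the barrier. The electronic barrier of this step, 86.1 kcal/mol, becomes 82.4 kcal/mol with zero-point energy: the correction amounts to -3.7 kcal/mol. Among 104 steps of this class the correction runs from -4.6 kcal/mol to -2.8 kcal/mol in four cases of five, with -4.0 kcal/mol as its median; the step told here lies inside that range. With 4.0 kcal/mol taken off, the electronic barrier met the barrier with zero-point energy within 1.2 kcal/mol in at least four of five counted steps; the same serves for a further step of the class. Tried on this step: 86.1 kcal/mol with 4.0 kcal/mol taken off comes to 82.1 kcal/mol; the calculation gives 82.4 kcal/mol: 0.3 kcal/mol off, inside the margin.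

How often such an estimate holds was counted on some computed cases of the class; for further cases it may hold less often.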